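Let us look at the groups on the reacting atoms: in `F[C:4]([CH:7]=[CH2:2])=[CH2:1].N#C[C:5](C#N)=[CH2:6]>>N#C[C:5]1(C#N)[CH2:1][C:4](F)=[CH:7][CH2:2][CH2:6]1` a fluorine sits on C4, bonded to the methylene end C1, and two cyano groups sit on C5, while C6 is a bare methylene end. C1-C5 and C2-C6 are the two new bonds, so a ring of six atoms closes. C7-C4 rises to a double bond, while C4-C1, C2-C7 and C6-C5 each drop to a single bond.

As drawn, from left to right, this step is a Diels-Alder reaction.

What would we expect from these structures alone? The forecaster reasoned that two cyano groups on one carbon make the C6-C5 double bond strongly electron-poor. It thought the fluorine leaves the diene roughly neutral or mildly activated. The frontier orbital gap should then be small, and the barrier should sit well below that of the parent diene with ethylene. For the reaction energy, the forecaster reasoned that two pi bonds become two sigma bonds, a strongly exothermic change. It expected lost conjugation in the diene unit and at the cyano groups to stand against that gain. The fluorine on the ring alkene should add a slight stabilization.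

We now fix our convention on the board: the level is ωB97M-V/def2-TZVP//B3LYP-D3(BJ)/def2-SVP in the gas phase, the energies are given in electronic energy and a barrier is counted from the separated molecules, unless something else is named.

The calculation gives a 17.0 kcal/mol barrier above the separated molecules, in electronic energy at ωB97M-V/def2-TZVP//B3LYP-D3(BJ)/def2-SVP in the gas phase. The blind forecast of 13.0 kcal/mol for the barrier in electronic energy above the separated molecules at ωB97M-V/def2-TZVP//B3LYP-D3(BJ)/def2-SVP in the gas phase came out 4.0 kcal/mol too low.

Let us go up the ladder of energies from that bare value. The next rung is an 18.4 kcal/mol barrier above the separated molecules, in electronic energy with zero-point energy at ωB97M-V/def2-TZVP//B3LYP-D3(BJ)/def2-SVP in the gas phase. Then comes a 17.8 kcal/mol barrier above the separated molecules, in enthalpy at ωB97M-V/def2-TZVP//B3LYP-D3(BJ)/def2-SVP in the gas phase. The rung after that is a 30.6 kcal/mol barrier above the separated molecules, in free energy (harmonic, 1 atm) at ωB97M-V/def2-TZVP//B3LYP-D3(BJ)/def2-SVP in the gas phase.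

The treatment of low modes after Grimme places the entropy of each vibration between that of a harmonic oscillator and that of a free rotor, closer to the rotor the softer the vibration, and it keeps zero-point energy and enthalpy harmonic. With that treatment we write a 31.3 kcal/mol barrier above the separated molecules, in free energy (low modes after Grimme, 1 atm) at ωB97M-V/def2-TZVP//B3LYP-D3(BJ)/def2-SVP in the gas phase. Our last rung is the change of standard state, which brings us to a 29.4 kcal/mol barrier above the separated molecules, in free energy (low modes after Grimme, 1 M) at ωB97M-V/def2-TZVP//B3LYP-D3(BJ)/def2-SVP in the gas phase. Its harmonic partner is a 28.7 kcal/mol barrier above the separated molecules, in free energy (harmonic, 1 M) at ωB97M-V/def2-TZVP//B3LYP-D3(BJ)/def2-SVP in the gas phase.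

Now we ask where the count begins. The two partners also form a complex, and from there we read a 20.0 kcal/mol barrier above the complex of the two partners, in electronic energy at ωB97M-V/def2-TZVP//B3LYP-D3(BJ)/def2-SVP in the gas phase. The free-energy counterpart on that same zero is a 22.5 kcal/mol barrier above the complex of the two partners, in free energy (low modes after Grimme, 1 M) at ωB97M-V/def2-TZVP//B3LYP-D3(BJ)/def2-SVP in the gas phase.

Where does the step lead? We arrive at `N#CC1(C#N)CCC=C(F)C1`. The path ends with a reaction energy that comes to -36.3 kcal/mol between the minima at the two ends of the path, in electronic energy at ωB97M-V/def2-TZVP//B3LYP-D3(BJ)/def2-SVP in the gas phase. The geometry optimisation gives a reaction energy that comes to -32.3 kcal/mol between the minima at the two ends of the path, in electronic energy at B3LYP-D3(BJ)/def2-SVP in the gas phase. The two sides show a reaction energy that comes to -46.3 kcal/mol between the separate, relaxed molecules of the two sides, in electronic energy at ωB97M-V/def2-TZVP//B3LYP-D3(BJ)/def2-SVP in the gas phase. The blind forecast of -36.0 kcal/mol for the reaction energy in electronic energy between the separate, relaxed molecules of the two sides at ωB97M-V/def2-TZVP//B3LYP-D3(BJ)/def2-SVP in the gas phase came out 10.3 kcal/mol too high.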